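Question: how does the methyl and hydrogen transfer from `[H]/[N:5]=[C:8](\[CH3:2])OC` to `[CH2:9]=[O:1]` run along its path, where does the transition state lie, and how high is the barrier?

Start with the drawn structures. In the imidate, C8 carries three groups: the methyl carbon C2, a methoxy group, and the doubly bonded nitrogen N5, which bears the hydrogen H5. In the other partner, the carbonyl oxygen O1 is doubly bonded to the methylene carbon C9. The products are `CO[C:8]#[N:5]` and `[CH3:2][CH2:9][OH:1]`. Reading reactants against products, C9-C2 forms and O1-H5 forms, while C2-C8 breaks and H5-N5 breaks. The reacting atoms O1, C9, C2, C8, N5 and H5 make up a ring of six atoms at the transition state.

What would one expect from the structures alone? The forecaster reasoned that the two transfers are unequal. It thought the passage of the hydrogen from nitrogen to the carbonyl oxygen would be the easy part, since the oxygen should accept a hydrogen readily. The forecaster judged the methyl shift to be the costly part, since a saturated carbon was thought to have no lone pair and no pi system with which to bridge two carbons. The hydrogen was therefore expected to leave N5 before the methyl leaves C8. The forecaster pictured a path in two stages behind one saddle point. It reasoned that the driving force would be weak, so the transition state should be late. The barrier was expected to be set by the methyl shift.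

Two conventions are needed for the walk along the path. For the energies, barriers are counted from the complex of the two partners; unless something else is named they are given in electronic energy, in the gas phase, at B3LYP-D3(BJ)/def2-SVP. For the bonds, by bond order is meant the Wiberg bond order in the IAO basis.

Look at the four changing bonds on the reactant side of the path, and at what the energy already is there: 23% into the stretch of the path in which the bonds change, the electronic energy at B3LYP-D3(BJ)/def2-SVP in the gas phase stands at 53.6 kcal/mol above the complex of the two partners; C9-C2 is 2.20 Å long (bond order 0.13), O1-H5 is 1.58 Å long (0.11), C2-C8 is 1.83 Å long (0.81), H5-N5 is 1.02 Å long (0.79).

The next thing to locate is the top of the profile. In the calculation, the transition state lies at 48% of the stretch of the path in which the bonds change. On its position, the blind forecast that the transition state would be late does not hold: judged by how far the bond changes have come, the transition state is central. At that point at the transition state, O1-H5, C2-C8 and H5-N5 are about equally far along.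

Now the height. The saddle point corresponds to a barrier in electronic energy above the complex of the two partners at B3LYP-D3(BJ)/def2-SVP in the gas phase that comes to 80.2 kcal/mol. A single-point energy on the same geometry yields a barrier in electronic energy above the complex of the two partners at ωB97M-V/def2-TZVP//B3LYP-D3(BJ)/def2-SVP in the gas phase that comes to 84.4 kcal/mol. The blind forecast of 52.0 kcal/mol for the barrier in electronic energy above the complex of the two partners at B3LYP-D3(BJ)/def2-SVP in the gas phase was 28.2 kcal/mol too low.

What about the sequence of the two breaking bonds? Along the path, H5-N5 reaches half of its change at 45% of the stretch of the path in which the bonds change, and C2-C8 reaches half of its change at 44% of that stretch. As to the sequence, the blind forecast that H5-N5 would change before C2-C8 along the path stays open: the calculation does not settle it. Concerning the shape of the path, the forecast that the path would run in two stages does not hold: along the path the bonds change in one stage.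

Finally look at the product end, where the new alcohol and the cyanate fragment stand side by side and the same four bonds can be inspected again: 100% into the stretch of the path in which the bonds change, the electronic energy at B3LYP-D3(BJ)/def2-SVP in the gas phase stands at 41.0 kcal/mol above the complex of the two partners; C9-C2 is 1.60 Å long (bond order 0.98), O1-H5 is 0.98 Å long (0.75), C2-C8 is 2.46 Å long (0.03), H5-N5 is 1.67 Å long (0.12).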